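In `C[c:6]1o[cH:1][c:8](O)[c:9]1O>>C[C:6]12O[CH:1]1[C:8](O)=[C:9]2O`, the bond to be made is C6-C1, and the three ring bonds C9-C6, C9-C8 and C8-C1 stay in place and change order. By its class are meant the steps of two public data sets, computed anew, that share its pattern of bonds formed, broken and changed in order between the same elements. The reactant is a furan, a five-membered ring of four carbon atoms and one oxygen atom. Going round the ring, the atoms run C6, the ring oxygen, C1, C8, C9 and back to C6. C6 and C1 are the two carbon atoms bonded to the ring oxygen. C6 carries a methyl group and C1 a hydrogen atom, while C8 and C9 carry one hydroxyl group each. Drawn with localised double bonds, the furan has one double bond between C9 and C6 and a second between C8 and C1, and C9-C8 is the single bond that joins them. The step is a rearrangement within one molecule: reactant and product have the same atoms, nothing enters or leaves, and every hydrogen atom stays on the atom that holds it in the reactant. Both carbon-oxygen bonds of the ring remain. C6-C1 forms between the two carbon atoms flanking the oxygen. C9-C6 drops to a single bond, C8-C1 drops to a single bond, and C9-C8 rises to a double bond. The new bond C6-C1 is the shared edge of two new rings in the product: a three-membered epoxide ring of C6, C1 and the oxygen, and a four-membered cyclobutene ring of C6, C1, C8 and C9. C6 now bears the methyl group, the oxygen, C1 and C9, all through single bonds, and C1 bears its hydrogen, the oxygen, C6 and C8. C8 and C9, each with its hydroxyl group, form an enediol unit. Both barriers are electronic energies in the gas phase, counted from the minimum at the reactant end of the path, on geometries from B3LYP-D3(BJ)/def2-SVP. This step's barrier is 94.5 kcal/mol at M06-2X/def2-TZVP and 92.2 kcal/mol at ωB97M-V/def2-TZVP: it moves by -2.3 kcal/mol. The class's own record, 59 steps computed alike: a median move of -1.2 kcal/mol, eight of ten from -2.1 kcal/mol to -0.6 kcal/mol: this step lies under the lower end of that span. A next step of this class computed alike: its barrier at M06-2X/def2-TZVP plus the class's median, give or take 0.9 kcal/mol, is what to expect at ωB97M-V/def2-TZVP: it held in eight of ten or more of these steps. For this step the sum is 93.3 kcal/mol and the barrier at ωB97M-V/def2-TZVP 92.2 kcal/mol: 1.1 kcal/mol apart, outside the allowance; taken as it is, the barrier at M06-2X/def2-TZVP misses that at ωB97M-V/def2-TZVP by 2.3 kcal/mol; this step is one of the 59 steps counted.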